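Which groups stand on or next to the reacting atoms of `C[N+:6](=[CH2:3])[N-:9]C(=O)C(F)(F)F.CS[C:7]#[C:8]C>>CS[C:7]1=[C:8](C)[N:9](C(=O)C(F)(F)F)[N:6](C)[CH2:3]1`? In the azomethine imine, C3 is a methylene end, doubly bonded to N6. N6 carries a methyl group and a formal positive charge. N9, bonded to N6, carries a trifluoroacetyl group and a formal negative charge. In the alkyne, C7 carries a methylthio group and C8 carries a methyl group. Neither alkyne carbon bears a hydrogen.

As drawn, from left to right, this step is a 1,3-dipolar cycloaddition of an azomethine imine to an alkyne.

What stands on each side? The left side holds two molecules, the azomethine imine `C=[N+](C)[N-]C(=O)C(F)(F)F` and the alkyne `CC#CSC`. The right side holds one molecule, `CSC1=C(C)N(C(=O)C(F)(F)F)N(C)C1`. It contains a five-membered ring of three carbons and two nitrogens, and it is drawn without formal charges.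

Which bonds differ between the two sides? Two bonds form, C3-C7 and N9-C8. C3-N6 drops to a single bond. C7-C8 is a triple bond in the alkyne and a double bond in the product. None of the labelled atoms loses a partner.

How does the alkyne lie in the new ring? The carbon with the methylthio group, C7, is joined to the methylene carbon C3. The carbon with the methyl group, C8, is joined to N9, the nitrogen with the trifluoroacetyl group. The methyl-bearing nitrogen N6 is the ring neighbour of C3, and the ring double bond has sulfur on one end and a methyl group on the other.

Both levels are run on one set of geometries, from B3LYP-D3(BJ)/def2-SVP; a reaction energy is the difference between the separate, relaxed molecules of the two sides; the comparison is of electronic energies in the gas phase. At B3LYP-D3(BJ)/def2-SVP this step's reaction energy is -60.7 kcal/mol; at B3LYP-D3(BJ)/def2-TZVP it is -50.9 kcal/mol; the shift is +9.8 kcal/mol. For this class (448 counted steps), the same change of level shifts the reaction energy by +9.2 kcal/mol in the median, by +8.2 kcal/mol to +10.2 kcal/mol in eight of ten; among those counted, this step lies inside that span. With a further step of this class in hand, the reaction energy at B3LYP-D3(BJ)/def2-TZVP is estimated as the one at B3LYP-D3(BJ)/def2-SVP plus 9.2 kcal/mol, with a margin of 1.0 kcal/mol, as far as that span reaches from the median; such a margin covers the move from one level to the other and says nothing of the error left at the second. On this step: -60.7 kcal/mol plus 9.2 kcal/mol gives -51.5 kcal/mol; at B3LYP-D3(BJ)/def2-TZVP the calculation gives -50.9 kcal/mol; the difference, 0.6 kcal/mol, is inside the margin; without the median shift the two values lie 9.8 kcal/mol apart.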